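Both paths start from the same two molecules, and I read those before anything else. One is `C[N+:4](=[CH2:8])[N-:7]C(=O)C(F)(F)F`. N4 carries the methyl group, the positive charge and a double bond to the methylene carbon C8. N7 sits next to N4, carries the negative charge and bears the trifluoroacetyl group. The other molecule is `Fc1ccc([C:1]#[CH:5])cc1`. Its triple bond joins C1, which bears the fluorophenyl ring, to C5, which bears a hydrogen.

The reacting ends are C8 and N7 in one molecule, C1 and C5 in the other. On both paths two new bonds form. On both paths C8-N4 drops to a single bond, and C1-C5 ends as a double bond. Either product holds a five-membered ring with two nitrogens side by side. So far the paths are one.

The fork lies in the pairing. On the substituted carbon at carbon path, C8-C1 forms and N7-C5 forms, and that gives `C[N:4]1[CH2:8][C:1](c2ccc(F)cc2)=[CH:5][N:7]1C(=O)C(F)(F)F`. On the substituted carbon at nitrogen path, C8-C5 forms and N7-C1 forms, and that gives `C[N:4]1[CH2:8][CH:5]=[C:1](c2ccc(F)cc2)[N:7]1C(=O)C(F)(F)F`. I check the difference on the drawings. In one product the fluorophenyl ring stands on the ring carbon joined to C8. In the other it stands on the ring carbon joined to N7.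

Now I fix what is open. How high is the barrier of each pairing? Do the two barriers differ at all? And what happens to the new bonds on the way up? I need a measure for that last question. The bond orders are of Wiberg's kind, in the IAO basis, at B3LYP-D3(BJ)/def2-SVP.

I take the pairing of C8 with C1 and follow it to its saddle point. C8-C1 stands at 35% of its change in bond order at the transition state of the substituted carbon at carbon path, and N7-C5 stands at 23% of its change in bond order. On average the two forming bonds stand at 29% of their change in bond order.

Next I take the pairing of C8 with C5. C8-C5 stands at 37% of its change in bond order at the transition state of the substituted carbon at nitrogen path, and N7-C1 stands at 11% of its change in bond order. On average the two forming bonds stand at 24% of their change in bond order.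

Both paths now need one energy scale. The setting, unless another is named: electronic energy, ωB97M-V/def2-TZVP//B3LYP-D3(BJ)/def2-SVP, the gas phase, with a barrier measured from the separated molecules. On that scale I read off the two heights. In the calculation, the barrier in electronic energy above the separated molecules at ωB97M-V/def2-TZVP//B3LYP-D3(BJ)/def2-SVP in the gas phase on the substituted carbon at nitrogen path, 12.1 kcal/mol, and that on the substituted carbon at carbon path, 11.9 kcal/mol, are about the same. I take the difference next: the barrier in electronic energy above the separated molecules at ωB97M-V/def2-TZVP//B3LYP-D3(BJ)/def2-SVP in the gas phase of the substituted carbon at carbon path and that of the substituted carbon at nitrogen path lie 0.2 kcal/mol apart, which counts as about the same. That brings me to the verdict, and I state it plainly: the substituted carbon at carbon path and the substituted carbon at nitrogen path lie too close to name a winner.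

I move on to the two transition states and take them one question at a time. How far have the forming bonds come on average? The mean share of their change in bond order that the two forming bonds have made at the transition state of the substituted carbon at nitrogen path, 24%, and that at the transition state of the substituted carbon at carbon path, 29%, are about the same. Where on the path do the saddle points stand? The transition state is early in both paths. How evenly do the two new bonds share the change? The synchronicity at the transition state of the substituted carbon at carbon path, 0.80, is larger than that at the transition state of the substituted carbon at nitrogen path, 0.47. On the pairing of C8 with C5, which new bond has come further? C8-C5 is further along than N7-C1 at the transition state of the substituted carbon at nitrogen path.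

I go to the far end of each path, to the two products I drew. What does each come to, measured against the starting molecules? The reaction energy in electronic energy between the separate, relaxed molecules of the two sides at ωB97M-V/def2-TZVP//B3LYP-D3(BJ)/def2-SVP in the gas phase on the substituted carbon at nitrogen path, -58.3 kcal/mol, and that on the substituted carbon at carbon path, -58.2 kcal/mol, are about the same.

One reading remains, and I set it down beside the barriers I already have. It comes from the method that supplied the geometries. There, the barrier in electronic energy above the separated molecules at B3LYP-D3(BJ)/def2-SVP in the gas phase on the substituted carbon at nitrogen path, 4.5 kcal/mol, is lower than that on the substituted carbon at carbon path, 7.6 kcal/mol.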